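`C[NH:7][C:1](=[O:4])/[C:6](N)=[C:3](/N)O`

Notes to self, groups off the drawing: C3 carries an amino group and a hydroxyl group and is joined by a double bond to C6, which carries an amino group of its own. C6 is also bonded to C1, the carbonyl carbon of an amide. O4 is the carbonyl oxygen, and N7 is the amide nitrogen, with one hydrogen and a methyl group on it. The step as drawn: `C[NH:7][C:1](=[O:4])/[C:6](N)=[C:3](/N)O>>C[NH:7][C@:3](N)(O)[C:6](N)=[C:1]=[O:4]`. By its class are meant the steps of two public data sets, computed anew, that share its pattern of bonds formed, broken and changed in order between the same elements.

So the reactant is an open chain with no ring drawn in it: an amide whose carbonyl carbon sits on a carbon-carbon double bond, and that double bond has two amino groups and a hydroxyl group on it. Both sides are neutral as drawn, with no formal charges. The whole methylamino group changes carbons here. N7-C1 breaks and N7-C3 forms, which takes the nitrogen from C1 across C6 to C3. N7 keeps its methyl group, and the hydrogen on N7 stays put. The two amino groups and the hydroxyl group stay on the carbons that carried them. C3-C6 drops to a single bond and C1-C6 rises to a double bond. At the saddle point N7, C1, C6 and C3 form a four-membered ring, and O4 lies outside it. The product is a ketene, with C1 standing between C6 and O4 and no nitrogen left on it, and C3 is now a saturated stereocentre bearing the methylamino group, the amino group, the hydroxyl group and C6.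

Barriers from the minimum at the reactant end of the path, in electronic energy, in the gas phase, on geometries optimised at B3LYP-D3(BJ)/def2-SVP. At B3LYP/def2-SVP this step's barrier is 44.2 kcal/mol, at B3LYP-D3(BJ)/def2-SVP 43.9 kcal/mol: a move by -0.3 kcal/mol. Of its class 181 steps are computed alike: for them that move has a median of -0.4 kcal/mol, and eight of ten lie between -1.1 kcal/mol and +0.1 kcal/mol: this step lies inside that span. Between B3LYP/def2-SVP and B3LYP-D3(BJ)/def2-SVP the class's median move is small, -0.4 kcal/mol: on a next step of this class computed alike it is the allowance that counts: 0.7 kcal/mol around the barrier at B3LYP/def2-SVP with the median added, as in eight of ten or more of these steps. For this step the sum is 43.8 kcal/mol and the barrier at B3LYP-D3(BJ)/def2-SVP 43.9 kcal/mol: 0.1 kcal/mol apart, within the allowance; with nothing added the two barriers lie 0.3 kcal/mol apart; this step is one of the 181 steps counted.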